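`COC/[CH:9]=[N+:7]1/CCC(=O)[N-:6]1.[CH2:5]=[O:3]`

One change only: the group on C9 is methoxymethyl in `COC/[CH:9]=[N+:7]1/CCC(=O)[N-:6]1` and phenyl in `O=C1CC/[N+:7](=[CH:9]/c2ccccc2)[N-:6]1`. Everything else in the pair stays put: the five-membered ring with its carbonyl, the positive N7 carrying the exocyclic double bond to C9, the negative N6 next to the carbonyl, and the partner `C=O`. Drawn with labels, the methoxymethyl reaction is `COC/[CH:9]=[N+:7]1/CCC(=O)[N-:6]1.[CH2:5]=[O:3]>>COC[C@H:9]1[N:7]2CCC(=O)[N:6]2[CH2:5][O:3]1`. The phenyl member has the same labels on its reacting atoms: `O=C1CC/[N+:7](=[CH:9]/c2ccccc2)[N-:6]1.[CH2:5]=[O:3]>>O=C1CC[N:7]2[C@H:9](c3ccccc3)[O:3][CH2:5][N:6]12`.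

Bookkeeping from the drawings. Two bonds form: C9-O3 and N6-C5. C9-N7 drops to a single bond, and O3-C5 drops to a single bond. Both C5 and O3 come from the partner; O3 ends up on C9 and C5 ends up on N6. In the product, C9 carries the varied group, a hydrogen, N7 and O3. The varied group sits directly on C9, an atom that gains a bond. N6 and C5, the atoms of the other new bond, carry no change.

Questions to keep in mind. What does swapping methoxymethyl for phenyl at C9 do to the barrier? Does the effect stay at C9-O3, the new bond on the substituted carbon, or does it reach N6-C5? How evenly do the two new bonds develop in each member, and where does each step end?

Energies now. Unless something else is named, an energy here is an electronic energy at ωB97M-V/def2-TZVP on geometries from B3LYP-D3(BJ)/def2-SVP in the gas phase and a barrier is counted from the separated molecules. The calculation finds that going from the methoxymethyl member to the phenyl member raises the barrier in electronic energy above the separated molecules at ωB97M-V/def2-TZVP//B3LYP-D3(BJ)/def2-SVP in the gas phase by 2.1 kcal/mol, from 1.5 kcal/mol to 3.6 kcal/mol.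

Next, the two transition states, one bond at a time, beginning beside the changed group. By bond order is meant the Wiberg bond order in the IAO basis, at B3LYP-D3(BJ)/def2-SVP. The optimised structures show lengths of 2.04 Å for C9-O3 and 1.89 Å for N6-C5 at the transition state of the methoxymethyl member, and lengths of 2.07 Å for C9-O3 and 1.82 Å for N6-C5 at the transition state of the phenyl member. Starting from the changed carbon, the two members are about the same in the C9-O3 distance and the mean share of their change in bond order that the two forming bonds have made, all at the transition state. Now the other new bond, where N6-C5 at the transition state of the methoxymethyl member, 1.89 Å, is longer than that bond at the transition state of the phenyl member, 1.82 Å. For the position along the path, the transition state is central in both members.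

How evenly are the two new bonds developing? The synchronicity at the transition state of the phenyl member, 0.71, is smaller than that at the transition state of the methoxymethyl member, 0.78.

Where does each step end? The reaction energy in electronic energy between the separate, relaxed molecules of the two sides at ωB97M-V/def2-TZVP//B3LYP-D3(BJ)/def2-SVP in the gas phase for the phenyl member, -30.7 kcal/mol, is higher than that for the methoxymethyl member, -34.6 kcal/mol.

Alongside these stands a second comparison of barriers, where the barrier in electronic energy above the separated molecules at B3LYP-D3(BJ)/def2-SVP in the gas phase for the phenyl member, 3.6 kcal/mol, is higher than that for the methoxymethyl member, -0.4 kcal/mol.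

Does the barrier go along with the N6-C5 distance at the transition state?

In this pair the lower barrier in electronic energy above the separated molecules at ωB97M-V/def2-TZVP//B3LYP-D3(BJ)/def2-SVP in the gas phase goes with the longer N6-C5 distance at the transition state.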